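Which bonds have to be made and broken, atom by atom, when the two molecules react as drawn in `N#CC[N:7]=[N+:3]=[N-:4].C[Si](C)(C)[C:6]#[CH:1]>>C[Si](C)(C)[c:6]1[n:4][n:3][n:7](CC#N)[cH:1]1`?

The step drawn here, read from left to right, is a 1,3-dipolar cycloaddition of an azide to an alkyne.

N7-C1 and N4-C6 are the two bonds to make, and no pair of atoms joined on the left stands apart on the right. Three multiple bonds are drawn differently on the right: C1-C6, a triple bond on the left, and N3-N4 and N3-N7, double bonds on the left, are all aromatic ring bonds in the product.

Now take each molecule in turn. The azide is a chain of three nitrogens. N7, at one end, carries a methylene carbon, and that carbon bears a cyano group. N3, in the middle, has a formal positive charge, and N4, at the outer end, has a formal negative charge. The alkyne has two carbons joined to each other: C1 carries a hydrogen, and C6 carries a silicon atom with three methyl groups.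

The right side is one molecule, a triazole with a five-membered ring of three nitrogens and two carbons. Its structure as drawn has no formal charges. In that ring, C1 is the one atom between the two substituted atoms, N7 and C6.

Each reaction energy is taken between the separate, relaxed molecules of the two sides; both levels are run on one set of geometries, from B3LYP-D3(BJ)/def2-SVP; all energies are electronic energies in the gas phase. From M06-2X/def2-TZVP to ωB97M-V/def2-TZVP this step's reaction energy goes from -64.4 kcal/mol to -67.1 kcal/mol: the reaction energy shifts by -2.7 kcal/mol. Among the 427 steps counted for this class, shifts run from -4.5 kcal/mol to -3.1 kcal/mol in eight cases of ten, with a median of -3.5 kcal/mol; this step, one of those counted, lies over that span. For a further step in this class, the estimate of the reaction energy at ωB97M-V/def2-TZVP is the value at M06-2X/def2-TZVP less 3.5 kcal/mol; the margin is 1.0 kcal/mol, as far as that span reaches from the median; such a margin covers the move from one level to the other and says nothing of the error left at the second. This step by the rule: -64.4 kcal/mol less 3.5 kcal/mol comes to -67.9 kcal/mol; at ωB97M-V/def2-TZVP the calculation gives -67.1 kcal/mol; 0.8 kcal/mol apart, inside the margin; since the margin is the span's longer side, a step beyond the end nearer the median can still lie inside it.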